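`COc1ccc([N+:6]([BH3-:1])=[CH2:8])cc1>>COc1ccc([N:6]([BH2:1])[CH3:8])cc1`

`C1CC([N+:6]([BH3-:1])=[CH2:8])C1>>C1CC([N:6]([BH2:1])[CH3:8])C1`

Taken from left to right as drawn, each of the two reactions is a hydride shift from boron to carbon in the Lewis adduct of a borane and an imine.

Same in both members: the reacting core, labelled identically, with boron B1, its hydrogen H1, nitrogen N6 and carbon C8. On the left-hand side stands the adduct. N6 is bonded to B1, which carries three hydrogens, H1 among them, and N6 is double-bonded to C8, a methylene end. N6 has a formal positive charge and B1 a formal negative one. On the right-hand side stands a neutral molecule: B1 carries two hydrogens, C8 is a methyl carbon, and neither N6 nor B1 has a formal charge. New on the right is H1-C8, which forms. Gone is B1-H1, which breaks. C8-N6 drops to a single bond.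

The one group changed is the group on N6: 4-methoxyphenyl in the 4-methoxyphenyl member, cyclobutyl in the cyclobutyl member. On both sides it sits directly on N6, an atom whose bonds change, and it is attached through a ring carbon in each member. The 4-methoxyphenyl group is a six-carbon ring with a methoxy group para to the point of attachment; the cyclobutyl group is a four-carbon ring. That methoxy group stands further off from the changing bonds.

Structures are not part of the comparison: reactants and products are the gas-phase ones in both media; only the medium changes; the reaction energies stay electronic and at B3LYP-D3(BJ)/def2-SVP; which member has the lower, that is the more negative, reaction energy is said only for differences above 1.0 kcal/mol; right-hand side less left-hand side, taken between the reactant and the product, each at its lowest located minimum: that is either member's reaction energy.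

The reaction energies in the gas phase are -30.4 kcal/mol (the 4-methoxyphenyl member) and -29.4 kcal/mol (the cyclobutyl member); neither is named as the lower, since 1.0 kcal/mol is too close to call.

For the reaction energy in a conductor-like polarizable continuum model of acetonitrile the calculation returns -24.4 kcal/mol for the 4-methoxyphenyl member and -22.4 kcal/mol for the cyclobutyl member; the difference comes to 2.0 kcal/mol, and the lower value belongs to the 4-methoxyphenyl member.

Subtracting the 4-methoxyphenyl member's reaction energy from the cyclobutyl member's gives the energy of a formal exchange: the cyclobutyl member's reaction forwards, the 4-methoxyphenyl member's backwards.

Putting the conductor-like model of acetonitrile in place of the gas phase shifts the 4-methoxyphenyl member's reaction energy by +6.0 kcal/mol and the cyclobutyl member's by +7.0 kcal/mol; the difference reads +1.0 kcal/mol in the gas phase and +2.0 kcal/mol in the conductor-like model of acetonitrile and so changes by 1.0 kcal/mol.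

Within the class (115 counted pairs from 80 reactions), one reaction energy shifts by 5.5 kcal/mol and a pair's difference by 0.6 kcal/mol (median sizes); in eight pairs out of ten the difference changes by 1.0 kcal/mol at most; a lower member can be named in the gas phase in 79 pairs: in the conductor-like model of acetonitrile the same member is lower in 69, the other in none, and the call is too close in 10; this pair is one of the pairs counted for the class.

For one more pair from the class, the difference in the gas phase serves as the estimate in the conductor-like model of acetonitrile, to within 1.0 kcal/mol eight times out of ten; in 69 of the 79 ranked pairs the lower member stays the same; for a single reaction energy the median shift is 5.5 kcal/mol: at least twice a difference's 0.6 kcal/mol; agreement between the two settings is counted; the accuracy of the continuum model is a separate matter.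

In this pair the difference changes by 1.0 kcal/mol, within the rule's 1.0 kcal/mol; and a ranking is possible in the conductor-like model of acetonitrile (the 4-methoxyphenyl member lower) but not in the gas phase.

How often such an estimate holds was counted on some computed cases of the class; for further cases it may hold less often.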